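Draw the two starting materials side by side: `[CH2:9]=[CH:1][O:6][CH2:5]/[CH:2]=[CH:8]/C(C)(C)C` and `[CH2:9]=[CH:1][O:6][CH2:5]/[CH:2]=[CH:8]/SC`. Each has a vinyl group on O6, with C1 bonded to the oxygen and C9 as the open end. On the other side of the oxygen comes the methylene C5, and then the double bond between C2 and C8. The one difference sits on C8: a tert-butyl group in one member, a methylthio group in the other. C8 is one end of the bond that forms, C9-C8, so the group sits right on a reacting atom.

In the same step O6-C5 breaks, and the reacting atoms form a ring of six atoms, a chair in both members. C1-O6 rises to a double bond and C5-C2 rises to a double bond. C9-C1 drops to a single bond and C2-C8 drops to a single bond. The aldehyde end of the product is easy to spot in `C=C[C@H](CC=O)C(C)(C)C` and `C=C[C@@H](CC=O)SC`.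

The forecaster reasoned that positive charge would gather over C5, C2 and C8 at the transition state. It expected a methylthio group on C8 to stabilise that charge through the lone pairs on sulfur. It thought a tert-butyl group would offer little stabilisation. The forecaster judged that conjugation of sulfur with the double bond would steady the reactant somewhat, but it argued that the effect at the transition state would outweigh this. It concluded that the methylthio member would have the lower barrier, and it guessed a size for the gap.

The level is ωB97M-V/def2-TZVP//B3LYP-D3(BJ)/def2-SVP in the gas phase and the energies are given in electronic energy, unless something else is named; a barrier is counted from the reactant at its lowest located minimum. The blind forecast that the methylthio member would have the lower barrier holds: the barrier in electronic energy above the reactant at its lowest located minimum at ωB97M-V/def2-TZVP//B3LYP-D3(BJ)/def2-SVP in the gas phase for the tert-butyl member, 34.5 kcal/mol, is higher than that for the methylthio member, 33.0 kcal/mol. On the size of the gap, the blind forecast of 3.0 kcal/mol for the gap by which the methylthio member would lie below the other, both barriers taken in electronic energy above the reactant at its lowest located minimum at ωB97M-V/def2-TZVP//B3LYP-D3(BJ)/def2-SVP in the gas phase, came out 1.5 kcal/mol too large, which counts as a hit. Between the two members, the barrier in electronic energy above the reactant at its lowest located minimum at ωB97M-V/def2-TZVP//B3LYP-D3(BJ)/def2-SVP in the gas phase of the methylthio member lies 1.5 kcal/mol below that of the tert-butyl member.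

Now the transition states. The bond orders are of Wiberg's kind, in the IAO basis, at B3LYP-D3(BJ)/def2-SVP. The bond to ask about next is the one on the changed carbon, C9-C8, and then the breaking bond O6-C5. The calculation has 2.38 Å for C9-C8 and 1.97 Å for O6-C5 at the transition state of the tert-butyl member, and 2.38 Å for C9-C8 and 2.02 Å for O6-C5 at the transition state of the methylthio member. The two members are about the same in the C9-C8 distance, the share of its change in bond order that C9-C8 has made and the share of its change in bond order that O6-C5 has made, all at the transition state. For the breaking bond, O6-C5 at the transition state of the methylthio member, 2.02 Å, is longer than that bond at the transition state of the tert-butyl member, 1.97 Å. Within the tert-butyl member, at the transition state of the tert-butyl member, C9-C8 is less advanced than O6-C5. Within the methylthio member, O6-C5 is further along than C9-C8 at the transition state of the methylthio member. The transition state is central in both members.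

As for where the step ends, the reaction energy in electronic energy between the separate, relaxed molecules of the two sides at ωB97M-V/def2-TZVP//B3LYP-D3(BJ)/def2-SVP in the gas phase for the methylthio member, -16.3 kcal/mol, is lower than that for the tert-butyl member, -14.1 kcal/mol. The barrier in electronic energy above the reactant at its lowest located minimum at B3LYP-D3(BJ)/def2-SVP in the gas phase for the methylthio member, 27.2 kcal/mol, is lower than that for the tert-butyl member, 28.8 kcal/mol.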